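`C[C:2]#[N+:7][O-:8].C/[N:5]=[CH:1]/CC(F)F`

One group is changed, and one only: the substituent on C2 is methyl in one reaction and vinyl in the other. The methyl member is drawn as `C[C:2]#[N+:7][O-:8].C/[N:5]=[CH:1]/CC(F)F>>C[C:2]1=[N:7][O:8][C@H:1](CC(F)F)[N:5]1C`. The vinyl member starts instead from `C=CC#[N+][O-]`, meets the same partner `C/N=C/CC(F)F` and ends as `C=CC1=NO[C@H](CC(F)F)N1C`.

Where does the change sit? Read the structures: C2 carries the varied group, and C2 is one end of the new bond C2-N5. The other new bond is O8-C1, N5-C1 drops to a single bond, and C2-N7 drops from a triple to a double bond. The ring that closes holds five atoms: C2, N7, O8, C1 and N5. The varied group therefore stands directly on an atom that gains a bond.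

A careful reader now has several things to pin down. Does the swap of methyl and vinyl alter the barrier at all, and by how much? Does it touch the bond at its own carbon, or the other new bond? Does it alter the balance between the two? And where does each reaction end?

The energy scale comes before any answer: what follows is electronic energy at ωB97M-V/def2-TZVP on geometries from B3LYP-D3(BJ)/def2-SVP in the gas phase wherever nothing else is named, with each barrier counted from the separated molecules. For the barrier itself, from the vinyl member to the methyl member the barrier in electronic energy above the separated molecules at ωB97M-V/def2-TZVP//B3LYP-D3(BJ)/def2-SVP in the gas phase goes up by 1.9 kcal/mol, from 7.8 kcal/mol to 9.7 kcal/mol.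

Two barriers give two heights and leave the saddle points still to be inspected. For that inspection, the bond orders are of Wiberg's kind, in the IAO basis, at B3LYP-D3(BJ)/def2-SVP. The bond to ask about at the outset is C2-N5, at the carbon that bears the changed group, and then O8-C1. How far has each of them come in the two members? The two members are about the same in the mean share of their change in bond order that the two forming bonds have made, the share of its change in bond order that C2-N5 has made and the share of its change in bond order that O8-C1 has made, all at the transition state.

And where on the path do these saddle points stand? In the calculation, the transition state is early in both members.

What remains to test is the evenness of the two bond changes, taken as one measure. Here, the synchronicity at the transition state of the methyl member, 0.72, is larger than that at the transition state of the vinyl member, 0.65.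

Now the far side of the step, the separated product against the separated reactants. For the two ends of the path, the reaction energy in electronic energy between the separate, relaxed molecules of the two sides at ωB97M-V/def2-TZVP//B3LYP-D3(BJ)/def2-SVP in the gas phase for the methyl member, -46.9 kcal/mol, is lower than that for the vinyl member, -44.4 kcal/mol.

One check is left for the sceptic: the barriers on the geometry calculation itself. There, the barrier in electronic energy above the separated molecules at B3LYP-D3(BJ)/def2-SVP in the gas phase for the methyl member, 5.4 kcal/mol, is higher than that for the vinyl member, 2.7 kcal/mol.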